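A forecaster working blind had the two structures, the bonds that change, the level of theory, the medium and the question, and no number from the calculation. The reaction in front of it was `Fc1cccc([N:8]=[N+:4]=[N-:3])c1.CC(=O)[C:1]#[CH:9]>>CC(=O)[c:1]1[n:3][n:4][n:8](-c2cccc(F)c2)[cH:9]1`. The step drawn here, read from left to right, is a 1,3-dipolar cycloaddition of an azide to an alkyne. Partner A is `[N-:3]=[N+:4]=[N:8]c1cccc(F)c1`, which bears N3, N4 and N8, and partner B is `[CH:9]#[C:1]C(C)=O`, which bears C1 and C9.

The drawing can be read directly. In partner A, N8 carries the fluorinated aryl ring, N3 is the terminal nitrogen and N4 stands between them. In partner B, C1 carries the acetyl group and C9 carries a hydrogen. The labels pair N8 with C9 and N3 with C1, so two new bonds close a five-membered ring of N8, N4, N3, C1 and C9. What the drawing leaves open are the distances at the transition state, the position of that point along the path and the height of the barrier.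

The forecaster reasoned that the acetyl group would draw electron density from the triple bond and concentrate the low-lying empty orbital on C9. It reasoned that the aryl ring would withdraw mildly and that the azide would stay only modestly nucleophilic. The forecaster expected the filled orbital of the azide to reach toward C9, so N8-C9 should be the more advanced of the two new bonds. N3-C1 was expected to trail, since C1 would be shielded by the acetyl group. The forecaster guessed a distance for each forming bond, with N8-C9 the shorter of the pair. The forecaster judged that neither bond would be close to its final length, and that the saddle point would sit about midway along the path, in a central position. The forecaster reasoned that the acetyl group would lower the electronic barrier somewhat. It expected the entropic penalty of bringing two molecules into one ordered ring to weigh on the free-energy barrier all the same.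

The geometry comes first. The optimised saddle point has an N8-C9 distance of 2.11 Å at the transition state. The forecast of 2.17 Å for N8-C9 turned out 0.06 Å too long, which counts as a hit. At the other new contact, the same structure has an N3-C1 distance of 2.24 Å. The forecast of 2.32 Å for N3-C1 turned out 0.08 Å too long, which counts as a hit. The path ends with an N8-C9 distance of 1.36 Å at the product end of the path and an N3-C1 distance of 1.37 Å. The motion across the saddle point belongs to a single imaginary frequency of 395i cm-1. Of the stretching of the two forming bonds in the imaginary mode, N8-C9 makes up 41%, while of the stretching of the two forming bonds in the imaginary mode, N3-C1 makes up 59%.

Distances alone leave open how much bonding has developed, and bond orders speak to that. Bond orders are Wiberg bond orders in the IAO basis and charges are IAO charges, at B3LYP-D3(BJ)/def2-SVP. The saddle point carries an N8-C9 bond order of 0.31 at the transition state and an N3-C1 bond order of 0.27. Within the two starting molecules, the same structure carries an N8-N4 bond order of 1.41, an N4-N3 bond order of 2.15 and a C9-C1 bond order of 2.49. N8-C9 has covered 24% of the way to its product bond order, and N3-C1 has covered 21% of the way to its product bond order. The two forming bonds have made 23% of their change in bond order on average. Comparing the two new bonds, N8-C9 and N3-C1 are about equally far along at the transition state, and the calculation assigns a synchronicity of 0.91 at the transition state. Along the path the bonds change in one stage. The blind forecast that the transition state would be central does not hold: the transition state is early.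

The atoms of the new bond at N8 can be followed by their charges. On the nitrogen side, the path has a charge of -0.26 e on N8 at the reactant end of the path and a charge of -0.16 e on N8 at the transition state. On the carbon side of that contact, it has a charge of -0.16 e on C9 at the reactant end of the path and a charge of -0.15 e on C9 at the transition state.

The last question is energy. For what comes now, unless something else is named, barriers are counted from the separated molecules and given in free energy (harmonic, 1 atm), in the gas phase, at ωB97M-V/def2-TZVP//B3LYP-D3(BJ)/def2-SVP. The step as a whole comes with a reaction energy of -59.3 kcal/mol at ωB97M-V/def2-TZVP//B3LYP-D3(BJ)/def2-SVP in the gas phase, in free energy (harmonic, 1 atm), between the separate, relaxed molecules of the two sides. Divided between the two partners and their contact, the 17.7 kcal/mol of electronic energy to distort partner A, the 6.8 kcal/mol of electronic energy to distort partner B and the electronic interaction energy of -12.7 kcal/mol between them add up to the barrier of 11.8 kcal/mol in electronic energy above the separated molecules at B3LYP-D3(BJ)/def2-SVP in the gas phase. The step then has to pass a barrier of 29.6 kcal/mol at ωB97M-V/def2-TZVP//B3LYP-D3(BJ)/def2-SVP in the gas phase, in free energy (harmonic, 1 atm), above the separated molecules. The blind forecast of 27.0 kcal/mol for the barrier in free energy (harmonic, 1 atm) above the separated molecules at ωB97M-V/def2-TZVP//B3LYP-D3(BJ)/def2-SVP in the gas phase turned out 2.6 kcal/mol too low.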